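Let us start with what the forecaster has on the board and what it lacks. It has the two drawn structures, the list of bonds that change, the method and the medium. It has no energy, no length and no bond order from the calculation.

The reactant is `[H]/N=[c:6]1/[c:5](N)[c:8](N)[c:7]1=O`, a ring of four carbon atoms. C6 carries the exocyclic imine nitrogen, C7 carries the carbonyl oxygen, and C5 and C8 each bear an amino group. The product is `N=[C:6]=[C:5](N)[C:8](N)=[C:7]=O`, an open chain with a cumulated unit at each end. On the drawing, one ring bond goes: C7-C6 breaks. No new bond is made between any two atoms. What remains of the ring is the chain from C6 through C5 and C8 to C7, with the amino groups still on the two inner carbons.

From these drawings the forecaster reasoned that the opening is a four-electron electrocyclic one. It reasoned that the barrier should depend on how much stretch the ring needs until the new cumulated pi systems can take over. The forecaster thought that the two amino nitrogens would push electron density toward the two forming termini as the ring bond lengthens, and that this should bring the barrier down. The forecaster argued that the imine and the carbonyl group would already weaken the breaking bond. On the other side, the forecaster judged that the reactant would give up some cyclic conjugation, and that the cumulated product groups should be high in energy. The forecaster concluded that the overall energy change should be close to zero. With that balance it expected a transition state in the middle of the path. It also expected the breaking bond there to be stretched beyond a single bond, yet still short of a mere contact distance.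

Now we turn to the calculation, and we begin with geometry. The optimised reactant has C7-C6 at 1.54 Å at the reactant end of the path. At the saddle point, where the reacting atoms form a ring of four atoms, we find C7-C6 at 2.42 Å at the transition state, and the motion across it carries a single imaginary frequency of 380i cm-1. For this distance, the blind forecast of 2.10 Å for C7-C6 at the transition state is 0.32 Å shorter than the calculated value.

Next we ask how the bonding is distributed around those four atoms. A word on definitions: bond orders are Wiberg bond orders in the IAO basis and charges are IAO charges, at B3LYP-D3(BJ)/def2-SVP. The opening bond retains a C7-C6 bond order of 0.20 at the transition state. The two outer bonds of the chain show a C7-C8 bond order of 1.45 and a C6-C5 bond order of 1.42, and between the amino-bearing carbons there is a C8-C5 bond order of 1.10. Expressed as progress, C7-C6 stands at 83% of its change in bond order. As for the course of the path, the path has a single stage. On where the saddle point sits along it, the blind forecast that the transition state would be central does not hold: this is a late transition state.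

The energies come last, and we need a convention for them: what follows is electronic energy at M06-2X/def2-TZVP on geometries from B3LYP-D3(BJ)/def2-SVP in the gas phase wherever nothing else is named, with each barrier counted from the minimum at the reactant end of the path. Between the ring and the open chain the calculation places a 36.9 kcal/mol reaction energy in electronic energy between the minima at the two ends of the path at M06-2X/def2-TZVP//B3LYP-D3(BJ)/def2-SVP in the gas phase. At this level, the opening is more uphill than the blind forecast of an overall energy change close to zero. For the climb itself we have two other functionals to set on the board. One returns a 43.0 kcal/mol barrier in electronic energy above the minimum at the reactant end of the path at B3LYP-D3(BJ)/def2-SVP in the gas phase. The other returns a 45.6 kcal/mol barrier in electronic energy above the minimum at the reactant end of the path at ωB97M-V/def2-TZVP//B3LYP-D3(BJ)/def2-SVP in the gas phase. The value we keep as reference is a 45.8 kcal/mol barrier in electronic energy above the minimum at the reactant end of the path at M06-2X/def2-TZVP//B3LYP-D3(BJ)/def2-SVP in the gas phase. The blind forecast of 30.0 kcal/mol for the barrier in electronic energy above the minimum at the reactant end of the path at M06-2X/def2-TZVP//B3LYP-D3(BJ)/def2-SVP in the gas phase lies 15.8 kcal/mol under the calculated value.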